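The question is which bonds change in `C=C[C:6]#[N+:7][O-:9].C1C[C:3](=[O:1])C1>>C=C[C:6]1=[N:7][O:9][C:3]2(CCC2)[O:1]1` and what barrier the calculation gives this step. The nitrile oxide `C=C[C:6]#[N+:7][O-:9]` carries a vinyl group on C6, the carbon of its C6-N7 triple bond; N7 bears the formal positive charge and O9, bonded to N7, the formal negative charge. In cyclobutanone, `[O:1]=[C:3]1CCC1`, the carbonyl carbon C3 is a member of a four-membered ring, with a ring methylene group on either side, and O1 is double-bonded to C3. The step drawn here, read from left to right, is a 1,3-dipolar cycloaddition of a nitrile oxide to a carbonyl group. Two bonds form: C6-O1 joins the carbon end of the dipole to the carbonyl oxygen, and O9-C3 joins its oxygen end to the carbonyl carbon. The triple bond C6-N7 becomes a double bond, O1-C3 drops to a single bond, and the formal charges on N7 and O9 are gone. The product `C=C[C:6]1=[N:7][O:9][C:3]2(CCC2)[O:1]1` holds a new five-membered ring of C6, N7, O9, C3 and O1; C6 now bears O1 beside the vinyl group, and C3 bears O1 and O9 as the spiro atom shared with the four-membered ring. Gas phase, electronic energies, barriers from the separated molecules; the geometries come from B3LYP-D3(BJ)/def2-SVP. This step's barrier reads 15.3 kcal/mol at B3LYP/def2-SVP and 9.9 kcal/mol at B3LYP-D3(BJ)/def2-SVP, a move by -5.4 kcal/mol. Of its class 69 steps are computed alike: for them that move has a median of -5.5 kcal/mol, and eight of ten lie between -6.5 kcal/mol and -4.8 kcal/mol: this step lies inside that span. The rule to carry over to a next step of this class computed alike: barrier at B3LYP/def2-SVP plus the class's median gives the barrier at B3LYP-D3(BJ)/def2-SVP, within 1.0 kcal/mol for eight of ten or more of the steps counted. Left as it stands, this step's 15.3 kcal/mol at B3LYP/def2-SVP lies 5.4 kcal/mol from its barrier at B3LYP-D3(BJ)/def2-SVP; with the median added the sum reads 9.8 kcal/mol and misses by 0.1 kcal/mol: within the allowance. This step is one of the 69 steps counted.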